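Look at the two ends of the reactant, a methylene group on nitrogen and a vinyl group on carbon: `CC[N+:6]([CH-:3][CH:1]=[CH2:5])=[CH2:8]>>CC[N:6]1[CH:3]=[CH:1][CH2:5][CH2:8]1`. The step drawn here, read from left to right, is a 1,5-electrocyclisation of a C-vinyl azomethine ylide. What is the molecule on the left? It is an open chain of five heavy atoms, running C8, N6, C3, C1, C5, with an ethyl group on N6. The drawing puts a formal plus charge on N6 and a formal minus charge on C3. What sits at the two atoms that meet? C8 and C5 each carry two hydrogens and no substituent. And the molecule on the right? It is a neutral five-membered ring with one nitrogen, and the ethyl group stands on that nitrogen. Which bond is new, then? C8-C5 forms, and it joins the two methylene ends. Which bonds are gone? Every connection of the reactant stays in place, and what is lost is double-bond status. N6-C8 drops to a single bond. C3-C1 rises to a double bond. C1-C5 drops to a single bond.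

The geometries, the harmonic frequencies and the energies all come from one level, B3LYP-D3(BJ)/def2-SVP in the gas phase; the class is one in which one molecule becomes another; both reaction energies are taken between the reactant and the product, each at its lowest located minimum, the reactant side's energy being taken off the product side's. A correction of +1.9 kcal/mol leads from this step's reaction energy of -35.8 kcal/mol in electronic energy to -33.9 kcal/mol with zero-point energy. Every vibration keeps some energy even at absolute zero, its zero-point energy; no molecule is gained or lost here, so the correction reflects stiffer or softer vibrations, not more or fewer of them. Whatever the class, over 14,077 computed steps in which one molecule becomes another, the largest with 26 non-hydrogen atoms, 0.0 kcal/mol is the median correction, and from -0.9 kcal/mol to +1.8 kcal/mol lie four in five; without a class to go by, the estimate is the electronic reaction energy itself, give or take 1.8 kcal/mol. In this one class 124 steps are counted: median correction +2.1 kcal/mol, four fifths of them between +1.8 kcal/mol and +2.5 kcal/mol; this step's own correction lies inside that range. The finer rule puts the reaction energy with zero-point energy of a further step of the class at its electronic reaction energy plus 2.1 kcal/mol, margin 0.4 kcal/mol, that range's farthest reach from its median; it is the correction's spread that the margin measures: how accurate the reaction energy is at this level is another matter. This step by the coarser rule: -35.8 kcal/mol unchanged, against -33.9 kcal/mol from the calculation, a gap of 1.9 kcal/mol, outside that rule's margin of 1.8 kcal/mol. By the class's rule the estimate is -35.8 kcal/mol plus 2.1 kcal/mol, or -33.7 kcal/mol: a gap of 0.2 kcal/mol to the computed -33.9 kcal/mol, inside that rule's margin of 0.4 kcal/mol; here the class's rule comes nearer.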